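`COC(=O)[C:5]#[N+:9][S-:3].CN(c1ccccc1)[C:8]#[N:1]`

The carbon C5 carries the ester group and is drawn with a triple bond to N9, which bears a formal positive charge. S3 is attached to N9 and bears a formal negative charge. In the partner, C8 stands between N1, to which it is triple-bonded, and an amine nitrogen that holds a methyl group and a phenyl group. What do these two molecules make? The reaction as drawn is `COC(=O)[C:5]#[N+:9][S-:3].CN(c1ccccc1)[C:8]#[N:1]>>COC(=O)[c:5]1[n:9][s:3][c:8](N(C)c2ccccc2)[n:1]1`. As drawn, from left to right, this step is a 1,3-dipolar cycloaddition of a nitrile sulfide to a cyano group.

Which bonds must appear for that product? Two bonds form, C5-N1 and S3-C8. The atoms C5, N9, S3, C8 and N1 end up in a five-membered ring, with the ester group on C5 and the amine nitrogen on C8.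

Where does the geometry of this step come from? The saddle point and the minima on both sides were optimised at B3LYP-D3(BJ)/def2-SVP, and every other level here is a single point on those structures.

How high is the barrier at the geometry's own level? What follows is electronic energy at B3LYP-D3(BJ)/def2-SVP in the gas phase, with each barrier counted from the separated molecules, wherever nothing else is named. The step faces a barrier that comes to 4.8 kcal/mol in electronic energy above the separated molecules at B3LYP-D3(BJ)/def2-SVP in the gas phase.

What do the other levels give for this saddle point? Taking one functional after the other, the calculation assigns the step a barrier that comes to 12.4 kcal/mol in electronic energy above the separated molecules at B3LYP/6-31G(d)//B3LYP-D3(BJ)/def2-SVP in the gas phase. Next in line stands a barrier that comes to 8.1 kcal/mol in electronic energy above the separated molecules at ωB97X-D/def2-SVP//B3LYP-D3(BJ)/def2-SVP in the gas phase. The remaining level brings a barrier that comes to 10.7 kcal/mol in electronic energy above the separated molecules at ωB97X-D/6-311+G(d,p)//B3LYP-D3(BJ)/def2-SVP in the gas phase.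

What separates the two sides of the reaction at each of these levels? At the geometry's own level, the step has a -60.1 kcal/mol reaction energy in electronic energy between the separate, relaxed molecules of the two sides at B3LYP-D3(BJ)/def2-SVP in the gas phase. The first of the single-point levels yields a -52.5 kcal/mol reaction energy in electronic energy between the separate, relaxed molecules of the two sides at B3LYP/6-31G(d)//B3LYP-D3(BJ)/def2-SVP in the gas phase. The second comes out with a -66.6 kcal/mol reaction energy in electronic energy between the separate, relaxed molecules of the two sides at ωB97X-D/def2-SVP//B3LYP-D3(BJ)/def2-SVP in the gas phase, and the third with a -62.3 kcal/mol reaction energy in electronic energy between the separate, relaxed molecules of the two sides at ωB97X-D/6-311+G(d,p)//B3LYP-D3(BJ)/def2-SVP in the gas phase.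

How far does each barrier lie from the one at the geometry's own level? For the first single-point level, from B3LYP-D3(BJ)/def2-SVP to B3LYP/6-31G(d)//B3LYP-D3(BJ)/def2-SVP the barrier, counted from the separated molecules, rises by 7.6 kcal/mol; both barriers are in electronic energy in the gas phase. For the second, from B3LYP-D3(BJ)/def2-SVP to ωB97X-D/def2-SVP//B3LYP-D3(BJ)/def2-SVP the barrier, counted from the separated molecules, rises by 3.3 kcal/mol; both barriers are in electronic energy in the gas phase. And for the third, from B3LYP-D3(BJ)/def2-SVP to ωB97X-D/6-311+G(d,p)//B3LYP-D3(BJ)/def2-SVP the barrier, counted from the separated molecules, rises by 5.9 kcal/mol; both barriers are in electronic energy in the gas phase.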